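What the forecaster could see was the pair of drawn structures, the list of bonds that change, the level and the medium; what it could not see was any energy, any length or any bond order. The reaction is `CS[c:6]1o[cH:4][cH:2][cH:3]1.C/[CH:7]=[CH:1]/C#N>>CS[C@@:6]12O[C@@H:4]([CH:2]=[CH:3]1)[C@H:1](C#N)[C@H:7]2C`, and partner A is `CS[c:6]1[cH:3][cH:2][cH:4]o1`, which bears C2, C3, C4 and C6, and partner B is `C/[CH:7]=[CH:1]/C#N`, which bears C1 and C7. Read off the drawing, partner A is a five-membered ring holding one oxygen, with a methylthio group on C6 and a hydrogen on C4. Partner B is an alkene that carries a cyano group on C1 and a methyl group on C7. Two bonds form, C6-C7 and C4-C1, so the ring oxygen ends up as the bridge of a bicyclic product. The path considered here is the exo one, and the reacting atoms form a ring of six atoms at the transition state.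

The forecaster reasoned that the methylthio group would push electron density into the ring of partner A and that the cyano group would pull it out of the alkene. It reasoned that this polarity should make the two new bonds close unevenly. The forecaster thought that the bond at the unsubstituted ring end would be the shorter one at the saddle point. It expected the bond between the two substituted carbons to be the longer one, since the groups there should get in each other's way and the orbital match should be weaker. On the barrier, the forecaster argued that the ring would have to give up its cyclic stabilisation and that the methyl group should make the alkene a poorer electrophile. The forecaster concluded that the transition state would be central, since the new bonds should still stand away from their final lengths.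

Geometry comes before energy. The optimised saddle point has C6-C7 measuring 2.03 Å at the transition state, and the forecast of 2.45 Å for C6-C7 came out 0.42 Å too long. Its companion appears as C4-C1 measuring 2.19 Å; for this contact, the forecast of 2.15 Å for C4-C1 came out 0.04 Å too short, which counts as a hit. At the far end the calculation finds C6-C7 measuring 1.57 Å at the product end of the path and C4-C1 measuring 1.58 Å.

How far the bonding has come is a separate question, and a definition is needed for it: by bond order is meant the Wiberg bond order in the IAO basis, at B3LYP-D3(BJ)/def2-SVP. On that scale, C6-C7 has made 52% of its change in bond order at the transition state, and C4-C1 has made 42% of its change in bond order. On average the two forming bonds stand at 47% of their change in bond order. The same analysis returns a synchronicity of 0.89 at the transition state, and the path has a single stage. Regarding the place of the saddle point along the path, the blind forecast that the transition state would be central holds: this is a central transition state.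

The energies remain, and their convention is stated once: what follows is electronic energy at B3LYP-D3(BJ)/def2-TZVP on geometries from B3LYP-D3(BJ)/def2-SVP in the gas phase wherever nothing else is named, with each barrier counted from the separated molecules. The two sides of the reaction are linked by a reaction energy in electronic energy between the separate, relaxed molecules of the two sides at B3LYP-D3(BJ)/def2-TZVP//B3LYP-D3(BJ)/def2-SVP in the gas phase that comes to -2.6 kcal/mol. A split of the climb into its parts is available on the geometry's own level: the 24.4 kcal/mol of electronic energy to distort partner A, the 17.1 kcal/mol of electronic energy to distort partner B and the electronic interaction energy of -23.8 kcal/mol between them add up to the barrier of 17.7 kcal/mol in electronic energy above the separated molecules at B3LYP-D3(BJ)/def2-SVP in the gas phase. The height of the saddle point then comes out as a 22.1 kcal/mol barrier in electronic energy above the separated molecules at B3LYP-D3(BJ)/def2-TZVP//B3LYP-D3(BJ)/def2-SVP in the gas phase. The blind forecast of 20.0 kcal/mol for the barrier in electronic energy above the separated molecules at B3LYP-D3(BJ)/def2-TZVP//B3LYP-D3(BJ)/def2-SVP in the gas phase came out 2.1 kcal/mol too low. B3LYP-D3(BJ)/def2-TZVP puts this step's reaction energy too high: on the same geometries ωB97M-V/def2-TZVP gives -13.1 kcal/mol.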